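`CC[C@@:3]1(c2cc(F)cc(F)c2)[CH2:7][C:2](=O)[O:5]1>>CC[C:3](c1cc(F)cc(F)c1)=[O:5].O=[C:2]=[CH2:7]`

`CC[C@@:3]1(C(C)(C)C)[CH2:7][C:2](=O)[O:5]1>>CC[C:3](C(C)(C)C)=[O:5].O=[C:2]=[CH2:7]`

As drawn, from left to right, either reaction is a [2+2] cycloreversion of a beta-lactone to a ketene and a carbonyl compound.

The two structures differ in one group on C3: the 3,5-difluorophenyl member carries a 3,5-difluorophenyl group there, and the tert-butyl member carries a tert-butyl group. In the first, an aromatic ring is bonded to C3 through one of its ring carbons, and two fluorine atoms stand on that ring, each separated from the attachment carbon by one ring carbon. In the second, C3 is bonded to a quaternary carbon bearing three methyl groups.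

Everything else in the two reactants is identical. Each reactant is a lactone with a four-membered ring. The ring runs from C3 to the methylene carbon C7, on to the carbonyl carbon C2, on to the ring oxygen O5 and back to C3. An ethyl group is the second substituent on C3, which is drawn with a defined configuration.

Two bonds break in both reactions: C7-C3 breaks and O5-C2 breaks. C7-C2 rises to a double bond, and C3-O5 rises to a double bond. The changed group is bonded directly to C3, which is one end of the breaking bond C7-C3 and one end of the new double bond C3-O5.

Both reactions give the ketene `[CH2:7]=[C:2]=O`, built from C2, C7 and the carbonyl oxygen on C2. The second product is a ketone with C3 as its carbonyl carbon and O5 as its oxygen: `CCC(=O)c1cc(F)cc(F)c1` from the 3,5-difluorophenyl member and `CCC(=O)C(C)(C)C` from the tert-butyl member.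

A gap is called only where it is larger than 1.0 kcal/mol; one set of geometries, from B3LYP-D3(BJ)/def2-SVP, serves both kinds of energy, and the harmonic frequencies come from there too; either member's barrier starts from the reactant at its lowest located minimum; all barriers here come from one level, B3LYP-D3(BJ)/def2-SVP, in the gas phase; a zero-point-corrected energy holds the electronic energy and the zero-point energy of the harmonic vibrations.

The barriers in electronic energy are 49.1 kcal/mol for the 3,5-difluorophenyl member and 51.3 kcal/mol for the tert-butyl member: the two lie 2.2 kcal/mol apart, and the 3,5-difluorophenyl member has the lower barrier.

In the zero-point-corrected energy the calculation gives 46.3 kcal/mol for the 3,5-difluorophenyl member and 48.5 kcal/mol for the tert-butyl member, a gap of 2.2 kcal/mol with the 3,5-difluorophenyl member as the lower.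

The change from electronic energy to the zero-point-corrected energy moves the 3,5-difluorophenyl member's barrier by -2.8 kcal/mol and the tert-butyl member's by -2.8 kcal/mol; the gap, the tert-butyl member's barrier less the 3,5-difluorophenyl member's, stays at +2.2 kcal/mol: unchanged to the tenth.

Across 170 counted pairs of 138 reactions in this class, the same change of the kind of energy moves a barrier by 3.0 kcal/mol in the median and a pair's gap by 0.2 kcal/mol, sizes without sign; eight of ten gaps move by 0.5 kcal/mol or less; where the gap is called in electronic energy, in 129 pairs, the order holds in the zero-point-corrected energy in 124, turns in none and is too close to call in 5; this pair is among those counted.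

For a further pair of this class, the gap in electronic energy stands for the gap in the zero-point-corrected energy, give or take 0.5 kcal/mol in eight cases of ten; a single barrier is another matter: its median move, 3.0 kcal/mol, is at least twice the gap's, 0.2 kcal/mol; the 0.5 kcal/mol comes from the spread of the gaps' moves and says nothing of the error of the harmonic treatment.

With 0.0 kcal/mol, the move of this pair's gap lies within the allowance of 0.5 kcal/mol; the pair's order holds: the 3,5-difluorophenyl member has the lower barrier in electronic energy and in the zero-point-corrected energy.

How often such an estimate holds was counted on some computed cases of the class; for further cases it may hold less often.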